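Here is the reaction as drawn, and I want you to begin with what sits on its reacting atoms: `C[N-:9][N+:1]#[C:7]C(F)(F)F.C[Se][CH:5]=[CH2:2]>>C[Se][C@H:5]1[N:9](C)[N:1]=[C:7](C(F)(F)F)[CH2:2]1`. On the left you have a chain of three atoms, N9, N1 and C7. What does N9 carry? A methyl group and a formal negative charge. Its neighbour N1 carries the formal positive charge and bears no group at all: it is joined to N9 by a single bond and to C7 by a triple bond. C7 carries the trifluoromethyl group. Now turn to the other molecule, the one with the carbon-carbon double bond. Do its two ends look alike? They do not. C2 is a methylene end, with two hydrogens and no other group. C5 has one hydrogen and a selenium atom, and that selenium carries a methyl group of its own.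

As drawn, from left to right, this step is a 1,3-dipolar cycloaddition of a nitrile imine to an alkene.

Which bonds have to change, then? Compare the two sides atom by atom, as you would with a pencil. Two bonds form: C7-C2 and N9-C5. You can read the orientation straight from that pair. The methylene end of the alkene goes to the carbon with the trifluoromethyl group, and the selenium-bearing carbon goes to the nitrogen with the methyl group. C2-C5, double on the left, drops to a single bond. C7-N1, triple on the left, is a double bond on the right. N9-N1 is drawn single on both sides. Nothing breaks outright: every atom keeps its drawn neighbours, and the two molecules end up as one.

What does the product look like? It is a ring of five atoms, with the two nitrogens side by side. Walk around it: C5, N9, N1, C7, C2, and back to C5. Both formal charges are gone. N9 keeps its methyl group, and C7 keeps the trifluoromethyl group and has its double bond to N1. C2 is now a methylene between C7 and C5. C5 holds the selenium with its methyl group, one hydrogen, and N9. At the saddle point the reacting atoms form a ring of five atoms: N9, N1, C7, C2 and C5.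

A bond's progress is the share made of its change in Wiberg bond order from end to end of the path; the energies, electronic, in the gas phase, at B3LYP-D3(BJ)/def2-SVP, count from the complex of the two partners. 7.9 kcal/mol up to the saddle point, -65.2 kcal/mol from end to end of the path. The saddle point in numbers: C7-C2 2.20 Å (bond order 0.29) and N9-C5 2.77 Å (bond order 0.12). On the mean the two forming bonds have come 20% of their way at the saddle point; the 273 steps of its class computed alike show a median of 23%, eight of ten between 19% and 26%: this step lies at the lower edge of that span, within a point of its end. These steps split at their median reaction energy, -56.0 kcal/mol: the more downhill half has its saddle points at a median of 22%, the other half at 25%: in this class the bonds have come less far at the saddle points of the more downhill steps; this step is of the more downhill half. Its class beside two others computed alike, in the order of their median reaction energies; each gives that median and the median of how far the bonds have come at the saddle points: this step's own class, 273 steps: -56.0 kcal/mol, 23%; 68 steps of the kind a [2+2] cycloaddition of two ketenes to a cyclobutane-1,3-dione: -27.8 kcal/mol, 39%; 67 steps of the kind a [1,7]-sigmatropic hydrogen shift: -3.7 kcal/mol, 49%. A next step of this step's class has 4 points to allow for around the class's median: eight of ten or more of its steps keep within that; less far the more downhill that next step is.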